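The forecaster could see the two drawn structures, the list of bonds that change, and the level and medium of the calculation; it saw no length, no bond order and no energy. The reactant is `CC(O)(C(=O)O)C1(O)CO1`, with labels `CC(O)([C:5]1([OH:8])O[CH2:2]1)[C:6](O)=[O:4]`, and the product is `CC1(O)C(=O)OCC1(O)O`, with labels `CC1(O)[C:5](=[O:8])O[CH2:2][C:6]1(O)[OH:4]`. In the reactant C5 and C2 belong to a three-membered ring with one oxygen atom. C5 carries the hydroxyl group made of O8 and H8, and it is bonded to a quaternary carbon that bears a methyl group, a hydroxyl group and the carboxyl carbon C6. Between reactant and product C2-C5 breaks and O8-H8 breaks, while C6-C2 forms and O4-H8 forms. As drawn, C5-O8 rises to a double bond and C6-O4 drops to a single bond. The product is one molecule, a five-membered ring in which the former ring oxygen sits between C5 and C2, and in which C6 carries two hydroxyl groups. The reacting atoms C2, C5, O8, H8, O4 and C6 form a ring of six atoms at the transition state.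

The forecaster reasoned that the hydroxyl group on C5 would push the change, with O8 turning toward a carbonyl oxygen while C2 is handed over to C6. It expected O4 to take up the proton in the same event. The forecaster argued that four bonds changing at once, a proton handed across a cyclic arrangement and a methylene carbon swinging from one partner to another should make the barrier high. It thought that opening the small ring and making a carbonyl group at C5 would help. The forecaster judged that an unactivated acid carbonyl would be a poor acceptor and that the new bond would form at a carbon carrying two oxygens next to a quaternary centre. The forecaster assumed that the new carbonyl group and the new carbon-carbon bond would develop side by side, and it therefore pictured a central transition state. The breaking bond was expected to be stretched, and the forming bond was expected to be long.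

What does the geometry of the saddle point look like? The calculation gives 1.75 Å for C2-C5 and 1.52 Å for O8-H8 and 2.37 Å for C6-C2 and 1.05 Å for O4-H8 at the transition state. For the electronic description, charges are IAO charges and bond orders are Wiberg bond orders in the IAO basis, at B3LYP-D3(BJ)/def2-SVP on the data set's geometries. On the two bonds to hydrogen: O8-H8 has made 74% of its change in bond order at the transition state, and O4-H8 has made 73% of its change in bond order. On the two carbon-carbon bonds: C2-C5 has made 49% of its change in bond order, and C6-C2 has made 29% of its change in bond order. The two carbon-oxygen bonds show a bond order of 1.42 for C5-O8 and a bond order of 1.26 for C6-O4. For the set of four, on average the four forming and breaking bonds stand at 56% of their change in bond order.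

The next question is how high the saddle point stands. On the convention: barriers are counted from the reactant as the data set optimised it on its own; unless something else is named they are given in electronic energy, in the gas phase, at B3LYP-D3/TZVP. Bond orders and charges are ours, at B3LYP-D3(BJ)/def2-SVP on the geometries of the RGD1 data set; the energies are that set's own, at B3LYP-D3/TZVP; the set assigned the saddle point to this reaction with a trained classifier, and it reports no path followed from it at a DFT level. The data set lists this step in the opposite direction: the side told here as the reactant is the one that it lists as the product, and the barrier told here is counted from the data set's own energies of the saddle point and of that side. The calculation gives a barrier in electronic energy at B3LYP-D3/TZVP in the gas phase (above the reactant as the data set optimised it on its own) that comes to 60.2 kcal/mol. Between the two sides it gives a -20.6 kcal/mol reaction energy in electronic energy at B3LYP-D3/TZVP in the gas phase (between the molecules of the two sides, each as the data set optimised it on its own). For the back reaction it gives a reverse barrier of 80.8 kcal/mol in electronic energy at B3LYP-D3/TZVP in the gas phase (above the product as the data set optimised it on its own).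

The verdicts come item by item. On the barrier: the blind forecast of 45.0 kcal/mol for the barrier in electronic energy at B3LYP-D3/TZVP in the gas phase (above the reactant as the data set optimised it on its own) was 15.2 kcal/mol too low. On the breaking carbon-carbon bond: the blind forecast of 2.10 Å for C2-C5 at the transition state was 0.35 Å too long. On the forming carbon-carbon bond: the forecast of 2.20 Å for C6-C2 was 0.17 Å too short. On the position of the saddle point: the blind forecast that the transition state would be central holds: the saddle point is central.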